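Six atoms make up the ring in which the bonds change, and in the reactant, `[CH2:6]=[C:5]([CH2:2][O:8][C:1](=[CH2:4])OC)CC(=O)OC`, these atoms form an open chain: C4, C1, O8, C2, C5, C6. C4 is a methylene end, doubly bonded to C1. C1 carries a methoxy group and is singly bonded to O8, so it holds two oxygen atoms and one carbon. O8 is the ether oxygen that links C1 to the methylene carbon C2. C2 is singly bonded to C5, and C5 is doubly bonded to C6, the second methylene end. The chain therefore has a carbon-carbon double bond at each end, and C4 and C6 are unbonded in the reactant. C2, C4 and C6 carry hydrogen atoms alone, apart from their bonds within the chain. The one substituent on the allylic part is attached to C5: a side chain of one methylene carbon that ends in a methyl ester group.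

In a single drawn step, the new bond C4-C6 forms and O8-C2 breaks. In the same step, C1-O8 rises to a double bond, C2-C5 rises to a double bond, C4-C1 drops to a single bond and C5-C6 drops to a single bond.

The product is `[CH2:2]=[C:5]([CH2:6][CH2:4][C:1](=[O:8])OC)CC(=O)OC`, an open-chain isomer of the reactant with two methyl ester groups. C1 is now a carbonyl carbon, with O8 as its carbonyl oxygen, and the methoxy group on C1 completes the new ester. C4 and C6 are now adjacent methylene carbons that link this ester to C5. C2 has become a terminal methylene group, doubly bonded to C5. The side chain on C5 keeps its place and its methyl ester group.

For this reaction's class there is a card, counted over 33 reactions that we computed ourselves; as drawn, each is a Claisen-type [3,3]-sigmatropic rearrangement of an allyl vinyl or allyl aryl ether, sulfide or amine, and each has a path that joins its two ends; all of them are computed here along the path that passes through a boat-shaped saddle point, and start from a 2,5-disubstituted allyl vinyl ether. At ωB97M-V/def2-TZVP//B3LYP-D3(BJ)/def2-SVP in the gas phase, all energies are electronic; a barrier counts from the minimum at the reactant end of the path. On the card the middle eight tenths of the barriers run from 18.7 kcal/mol to 28.8 kcal/mol, around a median of 26.2 kcal/mol. Tried on its own members, each left out in turn, the median of the others misses the calculated barrier by 2.9 kcal/mol on the mean; 55% of these estimates lie within two kcal/mol. The card's estimate for this reaction, made without it, comes to 26.2 kcal/mol. Its calculated barrier is 27.9 kcal/mol. Among the card's barriers this one lies inside the span that holds eight of ten. The estimate missed by 1.7 kcal/mol, too low; that is smaller than the card's mean error of 2.9 kcal/mol. At the saddle point, for C4-C6 eight of ten of the card's reactions have 2.25 Å to 2.55 Å, the card estimates 2.48 Å, and the calculation gives 2.54 Å; for O8-C2 eight of ten of the card's reactions have 1.69 Å to 1.90 Å, the card estimates 1.83 Å, and the calculation gives 1.87 Å. The saddle point is early, judged by how far the bond changes have come.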